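In `C[CH:5]=[C:2]=O.O=[C:1]=[CH:8]F>>C[C@H:5]1[C:2](=O)[C@H:8](F)[C:1]1=O`, a methyl group and a hydrogen sit on C5, and a fluorine atom and a hydrogen sit on C8. As drawn, from left to right, this step is a [2+2] cycloaddition of two ketenes to a cyclobutane-1,3-dione. The molecule `C[CH:5]=[C:2]=O` is methylketene: C5 is doubly bonded to C2, and C2 is doubly bonded to its oxygen and carries no other substituent. The molecule `O=[C:1]=[CH:8]F` is fluoroketene: C8 is doubly bonded to C1, and C1 is doubly bonded to its oxygen and carries no other substituent. All four reacting atoms are carbons. C5 and C8 are the substituted ends of the two ketenes, while C2 and C1 are the oxygen-bearing carbons. The new bond C5-C1 forms between the methyl-bearing end of one molecule and the oxygen-bearing carbon of the other. The new bond C2-C8 forms between the oxygen-bearing carbon of the first partner and the fluorine-bearing end of its partner. Two bonds form, and no bond breaks as drawn. C5-C2 drops to a single bond, and C8-C1 drops to a single bond. The carbon-oxygen double bonds at C2 and C1 stay as drawn, and no atom is lost. In `C[C@H:5]1[C:2](=O)[C@H:8](F)[C:1]1=O` a four-membered carbon ring is new, with the ketone carbons C2 and C1 separated by C5 on one side and by C8 on the other. C5 now bears methyl and hydrogen as a stereocentre, and C8 bears fluorine and hydrogen as a stereocentre, each drawn with a defined configuration. Geometries from B3LYP-D3(BJ)/def2-SVP; on them electronic energies in the gas phase, barriers from the separated molecules. This step's barrier is 4.3 kcal/mol at B3LYP-D3(BJ)/def2-SVP and 7.8 kcal/mol at ωB97M-V/def2-TZVP: it moves by +3.5 kcal/mol. The 99 steps of its class computed alike show +4.6 kcal/mol in the median for that change, eight of ten between +3.6 kcal/mol and +5.9 kcal/mol: this step lies under the lower end of that span. What to allow for on a next step of this class computed alike: 1.3 kcal/mol around the barrier at B3LYP-D3(BJ)/def2-SVP with the class's median added, as in eight of ten or more of these steps. On this step itself 4.3 kcal/mol with the median added gives 8.9 kcal/mol, 1.1 kcal/mol from the 7.8 kcal/mol at ωB97M-V/def2-TZVP: within that allowance.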